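The forecaster could see the drawn structures, the list of bonds that change, and the level and medium of the calculation; it could see no energy, no length and no bond order. The reaction is `C[CH2:6][O:5][C@@H:4](C)[O:1]N>>C[CH:4]=[O:5].C[CH2:6][O:1]N`. The reactant `C[CH2:6][O:5][C@@H:4](C)[O:1]N` holds a carbon, C4, that bears a methyl group, a hydrogen and two oxygens: O5, which carries the ethyl group through C6, and O1, which carries the amino group. Between reactant and products C6-O1 forms, C6-O5 breaks and C4-O1 breaks, while C4-O5 rises to a double bond. The products are `C[CH:4]=[O:5]` and `C[CH2:6][O:1]N`. The four reacting atoms C4, O5, C6 and O1 close a ring of four at the saddle point.

The forecaster reasoned that a saturated carbon handed between two oxygens inside so small a ring would be poorly aligned for bonding on either side. It reasoned further that the carbon in transfer could draw no help from conjugation, and it expected a high barrier for that reason. Some relief was expected from three features. The forecaster thought that the nitrogen on O1 would make that oxygen a reasonable leaving group. The forecaster held that the methyl group on C4 and the lone pairs of O5 would support the emerging carbonyl group. The forecaster judged that the primary carbon C6 would be neither helped nor hampered by its substitution. For the geometry, C6 was expected to bridge the two oxygens evenly, with the new bond to O1 clearly stretched. The forecaster assumed that C4-O1 would break in balance with the transfer, so that it should be stretched to the same length. With making and breaking in balance, the transition state was expected to be central.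

At the saddle point the calculation gives lengths of 2.10 Å for C6-O1 and 2.22 Å for C6-O5 and 1.58 Å for C4-O1 at the transition state. For the electronic picture, bond orders are Wiberg bond orders in the IAO basis and charges are IAO charges, at B3LYP-D3(BJ)/def2-SVP on the data set's geometries. The two bonds at C6 appear as C6-O1 with a bond order of 0.35 at the transition state and C6-O5 with a bond order of 0.35. The two bonds at C4 appear as C4-O1 with a bond order of 0.68 and C4-O5 with a bond order of 1.29. On how far each has come: C6-O1 has made 36% of its change in bond order, C6-O5 has made 63% of its change in bond order, and C4-O1 has made 29% of its change in bond order. Over the set, on average the three forming and breaking bonds stand at 43% of their change in bond order, and the calculation gives a synchronicity of 0.76 at the transition state. The charges in the ring come out as -0.57 e on O5 at the transition state and 0.30 e on C4.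

The question of height comes next, and what follows is electronic energy at B3LYP-D3/TZVP in the gas phase wherever nothing else is named, with each barrier counted from the reactant as the data set optimised it on its own. The energies are the RGD1 data set's own, at B3LYP-D3/TZVP; the set assigned the saddle point to this reaction with a trained classifier and reports no path followed from it at a DFT level; bond orders and charges are ours, at B3LYP-D3(BJ)/def2-SVP on the data set's geometries. The calculation gives a barrier of 65.8 kcal/mol in electronic energy at B3LYP-D3/TZVP in the gas phase (above the reactant as the data set optimised it on its own). For the balance of the two sides it gives a reaction energy of 11.1 kcal/mol in electronic energy at B3LYP-D3/TZVP in the gas phase (between the molecules of the two sides, each as the data set optimised it on its own). For the back reaction it gives a reverse barrier of 54.8 kcal/mol in electronic energy at B3LYP-D3/TZVP in the gas phase (above the separate products, each as the data set optimised it on its own).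

The verdicts go item by item. On the height: the blind forecast of 48.0 kcal/mol for the barrier in electronic energy at B3LYP-D3/TZVP in the gas phase (above the reactant as the data set optimised it on its own) came out 17.8 kcal/mol too low. On the forming bond: the blind forecast of 2.05 Å for C6-O1 at the transition state came out 0.05 Å too short, which counts as a hit. On the bond at the acetal carbon: the forecast of 2.05 Å for C4-O1 came out 0.47 Å too long. On the position of the saddle point: the blind forecast that the transition state would be central holds: the saddle point is central.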